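Student: Starting from `CC(=O)[N-:9][N+:3](C)=[CH2:8].CCC[CH:1]=[CH2:6]>>CCC[C@H:1]1[CH2:8][N:3](C)[N:9](C(C)=O)[CH2:6]1`, which bonds have to be made and broken, and between which atoms?

Tutor: Two bonds have to be made, C8-C1 and N9-C6, and they link the two molecules at both ends. As drawn, from left to right, this step is a 1,3-dipolar cycloaddition of an azomethine imine to an alkene. The left-hand molecule, `[CH2:8]=[N+:3](C)[N-:9]C(C)=O`, offers a chain of three reacting atoms: C8, N3 and N9. C8 is a methylene end, double-bonded to N3. N3 bears a formal positive charge and a methyl group, while N9 bears a formal negative charge and the acetyl group. The right-hand molecule, `[CH2:6]=[CH:1]CCC`, is a terminal alkene, in which C1 carries the propyl group and C6 is the methylene end. Neither pair of atoms in the two double bonds comes apart: C8-N3 drops to a single bond, and C1-C6 drops to a single bond. The product, `CCC[C@H:1]1[CH2:8][N:3](C)[N:9](C(C)=O)[CH2:6]1`, is one neutral molecule, a pyrazolidine: a saturated five-membered ring made up of C1, C8, N3, N9 and C6, with the formal charges on N3 and N9 gone. C1 is a stereocentre as drawn. Geometries, harmonic frequencies and energies are all computed at B3LYP-D3(BJ)/def2-SVP in the gas phase; in this class two molecules become one; a reaction energy here is the product side's energy less the reactant side's, taken between the separate, relaxed molecules of the two sides. The electronic reaction energy of this step, -47.2 kcal/mol, becomes -42.3 kcal/mol with zero-point energy: the correction amounts to +4.9 kcal/mol. Every vibration keeps some energy even at absolute zero, its zero-point energy; where two molecules join, part of their translation and rotation turns into new vibrations, which add to the product side's zero-point energy. Class aside, over 22,029 computed steps in which two molecules become one, none larger than 28 non-hydrogen atoms, +4.5 kcal/mol is the median correction, and from +3.4 kcal/mol to +5.6 kcal/mol lie four in five; for a step whose class is not counted, that gives: electronic reaction energy plus 4.5 kcal/mol, margin 1.1 kcal/mol. That count is mostly of cycloadditions, though, and a whole class of any kind can lie outside its margin. For the 238 steps counted in this class alone the correction has a median of +4.7 kcal/mol and spans +4.3 kcal/mol to +5.1 kcal/mol in four cases of five; the step told here stands inside that range. The reaction energy with zero-point energy of a further step of this class is estimated by its electronic reaction energy plus 4.7 kcal/mol, the margin being 0.4 kcal/mol, that range's farthest reach from its median; it is the correction's spread that the margin measures: how accurate the reaction energy is at this level is another matter. For this step the count of molecules alone leads to -42.7 kcal/mol, the calculation to -42.3 kcal/mol: a gap of 0.4 kcal/mol, inside the count's margin of 1.1 kcal/mol. Worked with the class's median, -47.2 kcal/mol plus 4.7 kcal/mol comes to -42.5 kcal/mol, 0.2 kcal/mol from the computed -42.3 kcal/mol, inside the class's margin of 0.4 kcal/mol; the nearer estimate is the class's.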